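As drawn, the reactant `COc1ccc(/[CH:8]=[CH:3]/[CH2:1][O:4][C:7]#[N:2])cc1` carries a benzene ring on C8, with a methoxy group para to the side chain, and on C1 an oxygen atom, O4, that bears the cyano group. The labelled reaction is `COc1ccc(/[CH:8]=[CH:3]/[CH2:1][O:4][C:7]#[N:2])cc1>>COc1ccc([C@H:8]([CH:3]=[CH2:1])[N:2]=[C:7]=[O:4])cc1`. As drawn, from left to right, this step is a [3,3]-sigmatropic rearrangement of an allylic cyanate or thiocyanate to an isocyanate or isothiocyanate.

In this case the three-carbon chain between the benzene ring and O4 is simple to describe. C8 and C3 are joined by a double bond, drawn trans, and each carries one hydrogen atom. C1 is a methylene carbon, joined to C3 by a single bond. Beyond the chain itself, C3 and C1 bear hydrogen atoms alone, and the one substituent on the reacting carbons is the benzene ring at C8. O4 links C1 to C7, and C7 is triply bonded to the terminal N2. Neither C7 nor N2 bears a hydrogen atom.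

The two drawn ends fix which bonds must change. One bond forms and one breaks. The new bond N2-C8 joins the terminal nitrogen to the carbon that bears the benzene ring, and O4-C1 breaks, which parts the methylene carbon from its oxygen. Four further bonds change their order. In the carbon chain, C1-C3 rises to a double bond and C3-C8 drops to a single bond. In the cyano unit, C7-O4 rises to a double bond and N2-C7 drops to a double bond. The product `[CH2:1]=[CH:3][C@H:8]([N:2]=[C:7]=[O:4])c1ccc(OC)cc1` therefore has a terminal methylene at C1 and an isocyanate group on C8, attached through N2. C8 now carries four different groups: the hydrogen atom, the benzene ring, the vinyl group and the isocyanate nitrogen. It is drawn with one defined configuration. The benzene ring and its methoxy group stand unchanged on both sides of the arrow.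

The drawings give the two ends and say nothing of the path between them. At the saddle point the reacting atoms N2, C7, O4, C1, C3 and C8 form a ring of six atoms.

Energies are electronic, at B3LYP-D3(BJ)/def2-SVP in the gas phase, counted from the minimum at the reactant end of the path; how far a bond has come means the share made of its change in Wiberg bond order between the path's two ends. The barrier comes to 11.8 kcal/mol, the reaction energy to -24.5 kcal/mol. The saddle point in numbers: N2-C8 2.58 Å (bond order 0.13) and O4-C1 2.12 Å (bond order 0.28). At the saddle point the two forming and breaking bonds have come 40% of their way on the mean; its class, 162 steps computed alike, has a median of 38%, with eight of ten from 34% to 41%: this step lies at the upper edge of that span. These steps split at their median reaction energy, -29.8 kcal/mol: the more downhill half has its saddle points at a median of 36%, the other half at 40%: in this class the bonds have come less far at the saddle points of the more downhill steps; this step is of the less downhill half. Three classes, computed alike and ordered by their median reaction energies, each with that median and, behind it, the median of how far the bonds have come at its saddle points: a 1,3-dipolar cycloaddition of a nitrile sulfide to an alkyne, 205 steps: -75.4 kcal/mol, 18%; this step's class, 162 steps: -29.8 kcal/mol, 38%; a retro-hetero-Diels-Alder loss of carbon dioxide from a 3,6-dihydro-2-pyranone to a diene, 409 steps: -0.4 kcal/mol, 53%.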